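Student: When someone quotes the barrier of this cycloaddition, which number do they mean?

Tutor: Let us look at the two molecules before any number. The diene is `Cl[C:5]([CH:8]=[CH2:3])=[CH2:1]`. Its chlorine sits on C5, an inner carbon of the four-carbon chain, while the two ends, C1 and C3, are plain methylene groups. The other partner is `O=C1CC[CH:7]=[C:9]1Br`, a five-membered ring ketone. Its ring double bond runs between C7 and C9. C9 carries the bromine and is bonded directly to the carbonyl carbon, and C7 carries a hydrogen and is bonded to a ring methylene group.

The product `O=C1CC[C@H:7]2[CH2:1][C:5](Cl)=[CH:8][CH2:3][C@@:9]12Br` tells us what has to happen. C3-C9 forms and C1-C7 forms, so a new six-membered ring is joined to the old five-membered one. C3-C8 drops to a single bond, C5-C1 drops to a single bond and C9-C7 drops to a single bond, while C8-C5 rises to a double bond that keeps the chlorine on C5. At the transition state the reacting atoms form a ring of six atoms, and the approach is endo.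

Now your question splits in two. How high is the saddle point above the two molecules? And how does that height depend on the level of theory and on the medium?

An energy needs a convention, and ours is this: what follows is electronic energy at ωB97M-V/def2-TZVP on geometries from B3LYP-D3(BJ)/def2-SVP in the gas phase wherever nothing else is named, with each barrier counted from the separated molecules. On that footing the climb to the saddle point is a 19.1 kcal/mol barrier in electronic energy above the separated molecules at ωB97M-V/def2-TZVP//B3LYP-D3(BJ)/def2-SVP in the gas phase.

Next we hold every geometry fixed and change only the level: with the saddle point and the minima on both sides kept as optimised at B3LYP-D3(BJ)/def2-SVP, the barrier in electronic energy above the separated molecules in the gas phase comes to 11.4 kcal/mol at B3LYP-D3(BJ)/def2-SVP, 11.6 kcal/mol at B3LYP-D3(BJ)/6-31G(d), 13.1 kcal/mol at PBE0-D3(BJ)/def2-TZVP, 19.8 kcal/mol at ωB97X-D/def2-TZVP and 19.1 kcal/mol at ωB97M-V/def2-TZVP. Each of these can be referred to the level of the geometries. To begin, set against B3LYP-D3(BJ)/def2-SVP, B3LYP-D3(BJ)/6-31G(d)//B3LYP-D3(BJ)/def2-SVP moves the barrier, counted from the separated molecules, by 0.2 kcal/mol, which counts as about the same, both in electronic energy in the gas phase. Then, set against B3LYP-D3(BJ)/def2-SVP, PBE0-D3(BJ)/def2-TZVP//B3LYP-D3(BJ)/def2-SVP raises the barrier, counted from the separated molecules, by 1.7 kcal/mol, both in electronic energy in the gas phase. Finally among the levels, set against B3LYP-D3(BJ)/def2-SVP, ωB97X-D/def2-TZVP//B3LYP-D3(BJ)/def2-SVP raises the barrier, counted from the separated molecules, by 8.4 kcal/mol, both in electronic energy in the gas phase.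

What remains is the medium. For toluene, going from the gas phase to a conductor-like polarizable continuum model of toluene at B3LYP-D3(BJ)/def2-SVP, in electronic energy, moves the barrier, counted from the separated molecules, by 0.3 kcal/mol, which counts as about the same. For acetonitrile there are two models, and in one of them going from the gas phase to a conductor-like polarizable continuum model of acetonitrile at B3LYP-D3(BJ)/def2-SVP, in electronic energy, moves the barrier, counted from the separated molecules, by 0.6 kcal/mol, which counts as about the same. In the other, going from the gas phase to the SMD (solvation model based on density) continuum model of acetonitrile at B3LYP-D3(BJ)/def2-SVP, in electronic energy, moves the barrier, counted from the separated molecules, by 0.9 kcal/mol, which counts as about the same.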